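Start at the reactant end of the path, where every bond is still as drawn. The molecule is `CC/C(N)=N\NO`, and with labels on the reacting atoms it is `C[CH2:9]/[C:1](N)=[N:3]\[NH:6]O`. What can be read from this drawing alone? C1 carries three things: the methylene carbon C9 of an ethyl group, an amino group, and a double bond to N3. N3 is bonded to N6, and N6 holds a hydroxyl group and the hydrogen H6.

The products are `C[CH3:9]` and `[NH2+]=[C-:1]/[N:3]=[N:6]/O`. Comparing the two sides atom by atom tells which bonds are involved. C9-C1 breaks, so the ethyl group leaves the carbon that held it. N6-H6 breaks, and C9-H6 forms, so the hydrogen ends on the departing carbon and the fragment leaves as ethane. In what remains, N6-N3 is drawn single in the reactant and double in the product, C1-N3 goes from double to single, the bond from C1 to the amino nitrogen goes from single to double, and C1 is drawn with a negative formal charge next to a positively charged nitrogen.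

A drawing says which bonds change and is silent on everything else. How high does the energy stand along the way? Where on the path does the transition state lie? At that point, how does the carbon-carbon cleavage compare with the release of the hydrogen from nitrogen? Is there one stage or several?

Before any number can be read, two conventions have to be fixed. For the energies, the level is B3LYP-D3(BJ)/def2-SVP in the gas phase and the energies are given in electronic energy, unless something else is named; a barrier is counted from the minimum at the reactant end of the path. For the bonds, by bond order is meant the Wiberg bond order in the IAO basis.

The thing to look at now is the arrangement of C9, H6 and the two atoms they are leaving, near the middle of the stretch. In the calculation, 49% into the stretch of the path in which the bonds change, the electronic energy at B3LYP-D3(BJ)/def2-SVP in the gas phase stands at 69.7 kcal/mol above the minimum at the reactant end of the path; C9-H6 is 1.53 Å long (bond order 0.28), C9-C1 is 2.24 Å long (0.45), N6-H6 is 1.15 Å long (0.63).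

Is this already the top? For the location of the saddle point, the transition state comes at 53% of the stretch of the path in which the bonds change. What matters next is how the bond changes stand there, and judged by how far the bond changes have come, the transition state is central. On the two bonds that break, the computed bond orders say that at the transition state, N6-H6 is less advanced than C9-C1.

A sceptic then asks whether the path hides a resting place somewhere between the ends. According to the computed profile, the path has a single stage.

Now move beyond the saddle point and look again at the same three contacts, in particular at where H6 sits between N6 and C9 and at the distance between C9 and C1. There, 75% into the stretch of the path in which the bonds change, the electronic energy at B3LYP-D3(BJ)/def2-SVP in the gas phase stands at 58.9 kcal/mol above the minimum at the reactant end of the path; C9-H6 is 1.09 Å long (bond order 0.83), C9-C1 is 2.42 Å long (0.08), N6-H6 is 1.66 Å long (0.11).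

What remains is the height of the climb itself. The path's own top corresponds to a barrier of 71.5 kcal/mol in electronic energy above the minimum at the reactant end of the path at B3LYP-D3(BJ)/def2-SVP in the gas phase. One model is one opinion, and a second energy evaluation on the same geometries yields a barrier of 81.1 kcal/mol in electronic energy above the minimum at the reactant end of the path at ωB97M-V/def2-TZVP//B3LYP-D3(BJ)/def2-SVP in the gas phase.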